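The question is how the step `CS[CH:5]=[C:2]=O.CC(C)(C)OC[CH:8]=[O:3]>>CS[C@H:5]1[C:2](=O)[O:3][C@H:8]1COC(C)(C)C` runs and how high its barrier stands.

C5 carries a methylthio group and one hydrogen and is doubly bonded to C2. C2 is the middle carbon of the ketene and carries the ketene oxygen. C8 is the aldehyde carbon, doubly bonded to O3 and carrying one hydrogen. Next to C8 stands a methylene group, and that methylene group bears the oxygen of a tert-butyl ether. As drawn, from left to right, this step is a [2+2] cycloaddition of a ketene with a carbonyl compound to a beta-lactone. Two bonds form: C5-C8 and C2-O3. C5-C2 drops to a single bond, and so does C8-O3. The product holds a four-membered ring.

The forecaster reasoned that C2 was the electrophilic carbon and that O3 was the natural nucleophile. From the structures one would expect O3 to attack C2 at the outset. The forecaster expected C2-O3 to change before C5-C8. The forecaster pictured C5-C8 forming only as the ring snapped shut, with the path running in two stages through a single transition state. The forecaster judged that a transition state with one bond largely made and the other barely begun would be central. The forecaster reasoned that no acid activated the aldehyde, and it expected the barrier to reflect that.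

Now to the calculation, followed from the reactant end of the path to the product end. Throughout, barriers are counted from the complex of the two partners; unless something else is named they are given in electronic energy, in the gas phase, at B3LYP-D3(BJ)/def2-SVP. Also, bond orders are Wiberg bond orders in the IAO basis.

Where does the transition state lie? The transition state comes at 28% of the stretch of the path in which the bonds change. Watch C5-C8 and C2-O3 in the calculation: 28% into the stretch of the path in which the bonds change, the electronic energy at B3LYP-D3(BJ)/def2-SVP in the gas phase stands at 21.1 kcal/mol above the complex of the two partners; C5-C8 is 2.27 Å long (bond order 0.28), C2-O3 is 1.87 Å long (0.37).

A second estimate of the climb is a barrier of 24.7 kcal/mol in electronic energy above the complex of the two partners at ωB97M-V/def2-TZVP//B3LYP-D3(BJ)/def2-SVP in the gas phase. The climb along the path itself is a barrier of 21.1 kcal/mol in electronic energy above the complex of the two partners at B3LYP-D3(BJ)/def2-SVP in the gas phase. On the height of that climb, the blind forecast of 30.0 kcal/mol for the barrier in electronic energy above the complex of the two partners at B3LYP-D3(BJ)/def2-SVP in the gas phase lies 8.9 kcal/mol over the calculated value.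

For the place of the saddle point, the blind forecast that the transition state would be central does not hold: the two forming bonds have made 32% of their change in bond order at the transition state, on average: by that measure (under 40% early, over 60% late) it is early; where it lies on the way, in per cent of the stretch, is another measure. As to the sequence of the two forming bonds, the blind forecast that C2-O3 would change before C5-C8 along the path has the numbers leaning for it: they put C2-O3 ahead, though not by enough on every measure for a firm call. Regarding the shape of the whole profile, the forecast that the path would run in two stages does not hold: the path has a single stage.

Again the eye goes to C5-C8 and C2-O3: 75% into the stretch of the path in which the bonds change, the electronic energy at B3LYP-D3(BJ)/def2-SVP in the gas phase stands at 6.7 kcal/mol below the complex of the two partners; C5-C8 is 1.65 Å long (bond order 0.88), C2-O3 is 1.40 Å long (0.95).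

The point at 75% of that stretch is not the path's end: its energy stands 20.0 kcal/mol above the minimum at the product end of the path. The whole step has a -26.7 kcal/mol reaction energy in electronic energy between the minima at the two ends of the path at B3LYP-D3(BJ)/def2-SVP in the gas phase.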